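`CC(=O)N(C)[C:8]1=[CH:7][C@@H:4](C)[S:9](=O)(=O)[CH2:3]1`

Two bonds have to be broken, C4-S9 and C3-S9, and both belong to the one sulfur atom, S9. With them gone, S9 leaves the ring with its two oxygens as sulfur dioxide, `O=S=O`. No bond forms between atoms that were apart. Among the carbons that stay behind, three bonds change their order: C4-C7 rises to a double bond, C8-C3 rises to a double bond, and C7-C8 drops to a single bond.

The starting material is `CC(=O)N(C)C1=C[C@@H](C)S(=O)(=O)C1`, a five-membered ring of four carbons and one sulfur. With its atoms labelled, the molecule is `CC(=O)N(C)[C:8]1=[CH:7][C@@H:4](C)[S:9](=O)(=O)[CH2:3]1`. Going round the ring, the atoms are C8, C7, C4, S9 and C3, and C3 closes back onto C8. The ring double bond joins C8 and C7. C7 carries one hydrogen. C4 stands between C7 and S9; it carries a methyl group and one hydrogen and is a stereocentre as drawn. C3 is a methylene group between S9 and C8. C8 carries the amide nitrogen, and that nitrogen holds a methyl group and an acetyl group.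

The organic product is the open-chain diene `C=C(/C=C/C)N(C)C(C)=O`, labelled `CC(=O)N(C)[C:8](/[CH:7]=[CH:4]/C)=[CH2:3]`. Its four-carbon diene runs C3, C8, C7, C4. C3 is now the methylene end of the chain. C8 still holds the amide nitrogen with its methyl and acetyl groups, so the amide sits on an inner carbon of the diene. C7 keeps its one hydrogen. C4 keeps its hydrogen and its methyl group, but it is a stereocentre no longer. The double bond that C4 shares with C7 is drawn in the (E) form, with the methyl group and C8 on opposite sides.

36 reactions that we have computed ourselves make up a card of this reaction's class: each, as drawn, a cheletropic loss of sulfur dioxide from a 3-sulfolene to a diene, each with a path that joins its two ends; all of them are computed here along the path that forms the new stereogenic double bond in the (E) form, start from a 3-sulfolene with groups at position 2 or 5 and at position 3 or 4, and vary in the group on a double-bond carbon of 3-sulfolene, with a fixed methyl group on the saturated ring carbon on the far side of the double bond. At ωB97M-V/def2-TZVP//B3LYP-D3(BJ)/def2-SVP in the gas phase, all energies are electronic; a barrier counts from the minimum at the reactant end of the path. The card's barriers have a median of 32.4 kcal/mol; eight of ten lie between 31.3 kcal/mol and 33.3 kcal/mol. Tried on its own members, each left out in turn, the median of the others misses the calculated barrier by 0.7 kcal/mol on the mean; 97% of these estimates lie within two kcal/mol. Made without this reaction, the estimate is 32.4 kcal/mol. Computed for this reaction itself, the barrier is 32.6 kcal/mol. Against the card's middle eight tenths this barrier lies inside the span. The estimate came out 0.2 kcal/mol too low, a miss smaller than the card's mean error of 0.7 kcal/mol. At the saddle point, for C4-S9 eight of ten of the card's reactions have 2.42 Å to 2.48 Å, the card estimates 2.45 Å, and the calculation gives 2.47 Å; for C3-S9 eight of ten of the card's reactions have 2.10 Å to 2.20 Å, the card estimates 2.14 Å, and the calculation gives 2.10 Å. As judged by how far its bonds have changed, the saddle point is central.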